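Take the step as drawn: `C=C[N:4]=[N+:6]=[N-:2].NC(=O)[CH:8]=[CH2:7]>>C=C[N:4]1[N:6]=[N:2][CH2:7][C@@H:8]1C(N)=O`. As drawn, from left to right, this step is a 1,3-dipolar cycloaddition of an azide to an alkene.

Which bonds have to be made? N4-C8 forms and N2-C7 forms. Which bonds have to give way? No bond breaks outright in the drawing: N4-N6 drops to a single bond, and C8-C7 drops to a single bond.

What are you starting from? The azide is a chain of three nitrogens, N4, N6 and N2, with a formal plus charge on N6 and a formal minus charge on N2, and N4 carries a vinyl group. The alkene has an amide group and one hydrogen on C8, and C7 is its methylene end.

Where does each new bond land? N4, the nitrogen with the vinyl group, bonds to C8, the carbon with the amide group, and N2, the terminal nitrogen, bonds to C7.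

What do you get? You get a single neutral molecule with a five-membered ring of N4, N6, N2, C7 and C8. A double bond joins N6 and N2, and neither carries a formal charge. C8 is a stereocentre, drawn in one configuration.

Every barrier is taken from the separated molecules; barriers are told in electronic energy, at B3LYP-D3(BJ)/def2-SVP; the structures are the gas-phase ones throughout, and a solvent model is laid on them in single-point calculations. For this step a barrier of 12.2 kcal/mol in the gas phase stands beside one of 13.2 kcal/mol in a conductor-like polarizable continuum model of toluene; the shift with the change of medium is +1.0 kcal/mol. Taking the 759 counted steps of the class together, the shift of the barrier has +0.9 kcal/mol as its median and +0.4 kcal/mol to +1.6 kcal/mol as the span of eight in ten; this step belongs to those counted and lies within that span. With a further step of the class in view, add 0.9 kcal/mol to its barrier in the gas phase to estimate the one in the conductor-like model of toluene, the margin being 0.7 kcal/mol, the farthest that the span runs from its median; the margin is as wide as the shift scatters in the class and says nothing of a model's accuracy; at 0.7 kcal/mol the margin is over half of the median's 0.9 kcal/mol: the rule says which way the barrier shifts rather than how far. Taking this step as the case, 12.2 kcal/mol plus 0.9 kcal/mol is 13.1 kcal/mol; computed in the conductor-like model of toluene, the barrier is 13.2 kcal/mol; the two lie 0.1 kcal/mol apart, inside the margin; with nothing added the gap would be 1.0 kcal/mol.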